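`[H]/[N:2]=[C:1](\C=[CH:6]/[CH:3](N)[CH3:9])C(C)=O`

Student: How much does the barrier of this step depend on the level of theory?

Tutor: Let us read the drawing together. C1 carries three things: N2, joined to it by a double bond and bearing one hydrogen; an acetyl group; and an unlabelled carbon that is doubly bonded to C6. C6 is joined to C3, and C3 bears an amino group and the methyl carbon C9, which holds H9. The step as drawn is `[H]/[N:2]=[C:1](\C=[CH:6]/[CH:3](N)[CH3:9])C(C)=O>>N[CH:3]=[CH2:9].CC(=O)[C:1]1([NH2:2])C=[CH:6]1`.

The molecule falls into two pieces. C3-C6 breaks, and C3 leaves with C9 and its amino group. C9-H9 breaks and N2-H9 forms, so H9 passes from C9 to N2. C1-C6 forms, and this closes a three-membered ring made of C1, C6 and the unlabelled carbon. C3-C9 rises to a double bond, and C1-N2 drops to a single bond. At the saddle point the reacting atoms form a ring of six atoms.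

The saddle point and the minima on both sides were optimised at B3LYP-D3(BJ)/def2-SVP, and every other level here is a single point on those structures. How high is the barrier at the level of the optimisation? What do the other levels give? How far apart do those numbers lie?

Barriers are counted from the minimum at the reactant end of the path; unless something else is named they are given in electronic energy, in the gas phase, at B3LYP-D3(BJ)/def2-SVP. For this step the calculation arrives at a barrier in electronic energy above the minimum at the reactant end of the path at B3LYP-D3(BJ)/def2-SVP in the gas phase that comes to 86.6 kcal/mol. One single point gives a barrier in electronic energy above the minimum at the reactant end of the path at B3LYP/def2-SVP//B3LYP-D3(BJ)/def2-SVP in the gas phase that comes to 87.5 kcal/mol. The other, with a different functional and a different basis set, gives a barrier in electronic energy above the minimum at the reactant end of the path at ωB97M-V/def2-TZVP//B3LYP-D3(BJ)/def2-SVP in the gas phase that comes to 95.6 kcal/mol.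

Now the product end of the path. The optimisation level yields a reaction energy of 44.4 kcal/mol in electronic energy between the minima at the two ends of the path at B3LYP-D3(BJ)/def2-SVP in the gas phase. The single point on the same basis set yields a reaction energy of 44.0 kcal/mol in electronic energy between the minima at the two ends of the path at B3LYP/def2-SVP//B3LYP-D3(BJ)/def2-SVP in the gas phase. The remaining single point yields a reaction energy of 43.2 kcal/mol in electronic energy between the minima at the two ends of the path at ωB97M-V/def2-TZVP//B3LYP-D3(BJ)/def2-SVP in the gas phase.

Back to your question, then: how far apart do the barriers lie? At B3LYP-D3(BJ)/def2-SVP, in electronic energy, the D3(BJ) dispersion term moves the barrier, counted from the minimum at the reactant end of the path, by 0.9 kcal/mol, which counts as about the same. Turning to the other single point, set against B3LYP-D3(BJ)/def2-SVP, ωB97M-V/def2-TZVP//B3LYP-D3(BJ)/def2-SVP raises the barrier, counted from the minimum at the reactant end of the path, by 9.0 kcal/mol, both in electronic energy in the gas phase.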